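The same bonds and the same drawing stand on both sides of this step, and your question was what can move at all. Look at the molecule: `c1[c:6]([C:4]([NH:3][c:9]2[nH:5]nc(n2)CC(=O)OCC)=[O:2])[cH:1]cc(Br)c1`. What happens here is a turn about the carbon-nitrogen bond in an N-aryl amide. C4 carries O2 and, through C6, the bromophenyl ring. N3 carries H3 and, through C9, a five-membered ring with three nitrogens, whose N5 holds H5 and sits bonded to C9. That ring also bears an ethyl ester on a methylene arm, away from the moving part. The origin of both geometries and energies is a neural network potential named OrbMol v2.

Now ask what the drawing leaves open. Which atom faces O2 at each stage? How far does H5 sit from O2 along the way? Does N3 keep its three bonds in one plane, and do the two rings turn along? How much does the climb cost, and how much of it comes back?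

Start with the oxygen. The side of O2 is held by C9 before the turn and by H3 after the turn. The torsion O2-C4-N3-H3 is about -170° before the turn, 74° at the saddle and about 0° after the turn. At the transition state the dihedral angle O2-C4-N3-C9 comes to -57°; it is about 0° before the turn and about -150° after the turn. At the saddle point both groups on N3 lean toward O2, one on each face of the carbonyl plane. Now watch the bond itself. At the saddle point C4-N3 stands at 1.46 Å; it is 1.37 Å before the turn and 1.39 Å after the turn. The total of the bond angles around N3 is 360° before the turn, about 340° at the transition state and 353° after the turn. Then turn to the ring on C9. H5···O2 moves from 2.1 Å before the turn to 4.4 Å at the saddle point and to 4.9 Å after the turn. C9-N3 turns as well on the way. Before the turn the twist about C9-N3 (zero when flat) is about 0°, at the transition state about 40°, after the turn about 35°. The bromophenyl ring has its own part. A turn about C4-C6 comes with the motion. The twist about C4-C6 (zero when flat) goes from about 30° before the turn to about 10° at the transition state and to about 30° after the turn. Only one of the two paths over the top was computed. That completes the shape at the three points, and the energies remain. Gas-phase electronic energy is meant, counted from the starting form. The path holds a climb of 18.9 kcal/mol to the saddle point and a barrier of 9.9 kcal/mol for the way back. The path began from a single starting conformer. The step ends 9.0 kcal/mol above its start. OrbMol v2 approximates ωB97M-V in def2-TZVPD.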